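`C[N:3]([C:8]#N)/[C:1](N)=[CH:6]\O`

Four atoms make up the ring in which the bonds change: N3, C1, C6 and C8. What does each carry? In the reactant `C[N:3]([C:8]#N)/[C:1](N)=[CH:6]\O` N3 holds a methyl group and the cyano carbon C8, and it is bonded to C1. C1 bears an amino group and is drawn with a double bond to C6, and C6 bears a hydroxyl group and one hydrogen. In the product `C/[N:3]=[C:1](\N)[CH:6](O)[C:8]#N` the cyano group stands on C6, and N3 keeps its methyl group.

What has to change between these two drawings? N3-C8 breaks. C6-C8 forms. C6-C1 drops to a single bond, and C1-N3 rises to a double bond. So the cyano group changes its place from one terminus of a three-atom unit to the other, and the double bond changes its place inside that unit. C8 is the one ring atom that is bonded to a different partner on each side.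

The questions to put to the saddle point are then these. How close is C8 to each of its two partners there? How much bonding does it hold to each? What has become of the two bonds inside the unit?

On the distances, the calculation gives lengths of 1.44 Å for N3-C8 and 1.96 Å for C6-C8 at the transition state. A distance alone does not say how much bonding is present, and a second measure is needed. For what comes next, the bond orders are of Wiberg's kind, in the IAO basis and the charges are IAO charges, at B3LYP-D3(BJ)/def2-SVP on the data set's geometries. The calculation gives an N3-C8 bond order of 0.93 at the transition state and a C6-C8 bond order of 0.45. Set against the change that each bond undergoes between reactant and product, N3-C8 stands at 22% of its change in bond order, and C6-C8 stands at 44% of its change in bond order. For the pair, on average the two forming and breaking bonds stand at 33% of their change in bond order. Inside the three-atom unit the calculation finds a C6-C1 bond order of 1.11 and a C1-N3 bond order of 1.33.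

Does charge gather on the ring atoms at this geometry? The calculation puts 0.14 e on C8, -0.12 e on C6 and -0.12 e on N3.

Which side does this picture look like? By the calculation's own measure, the saddle point is early.

Only now comes the question of height, and a convention has to be fixed before any energy is named: unless something else is named, an energy here is an electronic energy at B3LYP-D3/TZVP in the gas phase, and a barrier is counted from the reactant as the data set optimised it on its own. The energies are the RGD1 data set's own, at B3LYP-D3/TZVP; the set assigned the saddle point to this reaction with a trained classifier and reports no path followed from it at a DFT level; bond orders and charges are ours, at B3LYP-D3(BJ)/def2-SVP on the data set's geometries. The data set lists this step in the opposite direction: the side told here as the reactant is the one that it lists as the product, and the barrier told here is counted from the data set's own energies of the saddle point and of that side.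

How high is the climb? The calculation gives a 46.6 kcal/mol barrier in electronic energy at B3LYP-D3/TZVP in the gas phase (above the reactant as the data set optimised it on its own). How do the two sides compare? The calculation gives a reaction energy of -17.1 kcal/mol in electronic energy at B3LYP-D3/TZVP in the gas phase (between the molecules of the two sides, each as the data set optimised it on its own). And the way back? For it the calculation gives a 63.6 kcal/mol reverse barrier in electronic energy at B3LYP-D3/TZVP in the gas phase (above the product as the data set optimised it on its own).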